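`CC[C@]1(C=O)C[C@H:4]2[CH:8]=[CH:1][C@@H:7]1[C:6](=O)[O:3]2`

The bonds to look at are C7-C6 and C4-O3, in this reaction: `CC[C@]1(C=O)C[C@H:4]2[CH:8]=[CH:1][C@@H:7]1[C:6](=O)[O:3]2>>O=[C:6]=[O:3].CC[C@]1(C=O)C[CH:4]=[CH:8][CH:1]=[CH:7]1`. The step drawn here, read from left to right, is a retro-Diels-Alder loss of carbon dioxide from the bicyclic adduct of a 2-pyrone and an alkene. The reactant is a bridged molecule with C4 and C7 as its bridgeheads, each carrying one hydrogen. Three bridges of two atoms join these carbons. One is the alkene pair C8 and C1, with C8 on C4 and C1 on C7. The second is the ester link, with O3 on C4 and C6 on C7, and C6 also holds a carbonyl oxygen. The third runs from C4 through a methylene to a carbon bearing an ethyl group and a formyl group, and that carbon is bonded to C7. C7-C6 and C4-O3 both break, and C6 leaves with O3 as carbon dioxide, in which O3-C6 rises to a double bond. In the six-membered ring that remains, C7-C1 and C8-C4 each rise to a double bond, while C1-C8 drops to a single bond. This ring is a cyclohexadiene, and its carbon with the ethyl and formyl groups stands between C7 and the methylene. The geometries are those optimised in the gas phase, and a solvent model enters by single-point energies on them; every barrier is taken from the reactant at its lowest located minimum; the level is B3LYP-D3(BJ)/def2-SVP throughout, and the kind of energy is electronic. This step's barrier stands at 30.4 kcal/mol in the gas phase and at 28.5 kcal/mol in a conductor-like polarizable continuum model of acetonitrile, a shift of -1.9 kcal/mol with the change of medium. Taking the 400 counted steps of the class together, the same change of medium shifts the barrier by -1.8 kcal/mol in the median, and by -2.4 kcal/mol to -0.8 kcal/mol in eight of ten; this step, itself counted, lies within that span. Where a further step of this class comes in, the barrier in the conductor-like model of acetonitrile is estimated as the one in the gas phase less 1.8 kcal/mol, in most cases within 1.0 kcal/mol, the span's greatest distance from the median; the margin is as wide as the shift scatters in the class and says nothing of a model's accuracy; more than half of the median shift is margin here (1.0 kcal/mol of 1.8 kcal/mol): the direction carries to a further step, the size much less so. On the present step 30.4 kcal/mol less 1.8 kcal/mol comes out at 28.6 kcal/mol, beside 28.5 kcal/mol computed in the conductor-like model of acetonitrile, a distance of 0.1 kcal/mol, inside the margin; with nothing taken off the gap would be 1.9 kcal/mol.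

How often such an estimate holds was counted on some computed cases of the class; for further cases it may hold less often.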